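Start at the reactant end of the path, with every bond still as drawn on the left of `FC(F)(F)c1cccc(/[CH:3]=[CH:5]/[CH:4]=[CH:8]\[CH:7]=[CH2:9])c1>>FC(F)(F)c1cccc([C@@H:3]2[CH2:9][CH:7]=[CH:8][CH:4]=[CH:5]2)c1`. As drawn, from left to right, this step is a 6 pi electrocyclic ring closure.

Notes to self, reading the left side atom by atom. The open chain runs C3, C5, C4, C8, C7, C9, six carbons in a line, and C3 is bonded to a benzene ring. Three double bonds sit on this chain: C5-C3, C8-C4 and C9-C7. Between them stand the single bonds C4-C5 and C7-C8, so the double bonds alternate with single bonds all the way along. Across C8-C4 the neighbours C5 and C7 are drawn cis. Across C5-C3 the benzene ring and C4 are drawn trans. The four inner carbons, C5, C4, C8 and C7, each carry one hydrogen and no other group.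

Now the two chain ends, the atoms that have to meet. C9 is a methylene end, with two hydrogens and nothing else on it. C3 carries one hydrogen and the benzene ring. That ring bears a trifluoromethyl group, meta to the chain.

On to the right side. C9-C3 forms: this new bond joins the two chain ends. The product has a six-membered ring, made up of C3, C9, C7, C8, C4 and C5, with two double bonds in it. C5-C3 drops to a single bond. C8-C4 drops to a single bond. C9-C7 drops to a single bond. C4-C5 rises to a double bond, and C7-C8 rises to a double bond. So the count runs from three double bonds on the left to two on the right, plus one new single bond, and no bond breaks outright. Every hydrogen stays on its carbon.

What each atom has become: C9 is now a ring methylene between C3 and C7. C3 is now a stereocentre with four different partners: hydrogen, the benzene ring, C9 and C5. The two double bonds of the ring are joined through C8-C4. The benzene ring and its trifluoromethyl group pass from left to right as drawn, attached to C3 on both sides of the arrow.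

At B3LYP-D3(BJ)/def2-SVP in the gas phase: electronic energies, counted from the minimum at the reactant end of the path; a bond's progress is the share made of its change in Wiberg bond order between the path's two ends. This step's barrier is 18.7 kcal/mol and its reaction energy -19.5 kcal/mol. The saddle point in numbers: C9-C3 2.28 Å (bond order 0.40). At the saddle point the forming bond has come 39% of its way; its class, 174 steps computed alike, has a median of 40%, with eight of ten from 37% to 41%: this step lies inside that span. Cut in two at their median reaction energy, -22.7 kcal/mol, these steps part so: the more downhill half has its saddle points at a median of 41%, the other half at 39%: 2 points apart, the more downhill half the further along, but step by step the tie is weak (a correlation of -0.45 between reaction energy and progress; short of -0.50): in this class the two halves do not part clearly; this step is of the less downhill half. Three classes, computed alike and ordered by their median reaction energies, each with that median and, behind it, the median of how far the bonds have come at its saddle points: 145 steps of the kind a 1,3-dipolar cycloaddition of an azide to an alkyne: -66.6 kcal/mol, 22%; this step's own class, 174 steps: -22.7 kcal/mol, 40%; 210 steps of the kind a Diels-Alder reaction of an azine with an alkene: -7.0 kcal/mol, 42%. On a next step of this step's class allow for 3 points to either side of the class's median: eight of ten or more of its steps lie within that. At the more reliable ωB97M-V/def2-TZVP the median reaction energy for the Diels-Alder reaction of an azine with an alkene would be about -13 kcal/mol in place of -7.0 kcal/mol.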